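Which bonds change in this step? `[Rh+2:5]<-1<-2<-3<-4(<-[n:2]5cccnc5-c5[cH:4]sc(n5)N(C)C(=O)c5ccc(F)cc5)(<-[c]5(C)[c]4(C)[c]3([c]2([c-]15C)C)C)[O:1]C(C(C)(C)C)=[O:6]>>[Rh+2:5]<-1<-2<-3<-4<-5(<-[c-]6([c]4(C)[c]1([c]2(C)[c]36C)C)C)(<-[O:1]=C(C(C)(C)C)[OH:6])[c:4]1sc(N(C)C(=O)c2ccc(F)cc2)nc1-c1nccc[n:2]15` In the drawing Rh5-C4 and H4-O6 form while C4-H4 breaks. The drawing shows a metalation of an aromatic carbon by rhodium, with the proton passed to a bound carboxylate. Now read what sits on the metal. In the starting complex Rh5 carries pentamethylcyclopentadienyl and pivalate. N2 of the pyrimidine sits on Rh5 as well, and the thiazole that carries C4 hangs from that pyrimidine. The new ring runs through Rh5, N2, the linking carbons of pyrimidine and thiazole, and C4. At the start C4 is within reach of Rh5, a contact that is not drawn. The neural network potential OrbMol v2 gave the energies and geometries. The whole is a singly charged cation, treated without a counterion. The start is the form with one arm of the carboxylate free, and the cost of getting there from the chelate is not counted.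

A forecaster had the kind of step, the drawing and a short note on the start, and no number. It read the metal as a cationic rhodium centre capped by an electron-rich ring, hence electrophilic, with N2 anchoring it and holding C4 in place for a new metal-containing ring, and since C4 already touched Rh5, it counted part of the approach cost as paid. It took O6, the free oxygen of the pivalate, as an internal base poised for the proton, made a little more basic by the bulky tert-butyl group. It saw C4 next to sulfur in an electron-rich aminothiazole, with a fairly acidic hydrogen and a carbon nucleophilic toward the metal, while the amide on the nitrogen helped deprotonation a little, and this pointed to a low barrier and an early saddle point with a strong bond to the metal. The crowded methylated ring and the twisted link between the rings added some strain, which kept its barrier in the range of a concerted proton shift from a pre-organised complex. At the transition state it pictured the bond from Rh5 to C4 largely formed and the proton shared toward O6 across a stretched C4-H4. A strong metal-aryl bond and neutral pivalic acid held through its carbonyl oxygen, with the chelate intact and no fragment lost, made it call the step downhill by a fair margin.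

Now take the calculation, energies first. OrbMol v2 aims to copy ωB97M-V/def2-TZVPD; a small network trained at this level on like steps corrected its electronic energies. Zero-point energy is missing from the electronic energies, while a hydrogen moves in this step. Values are gas-phase electronic energy, counted from the first minimum. The step costs a barrier of 8.7 kcal/mol. The barrier is that of a single initial conformer. The guess for the barrier, 12.5 kcal/mol, proved 3.8 kcal/mol too high. The end lies 5.6 kcal/mol below the start. The forecast of -6.0 kcal/mol for end minus start came out 0.4 kcal/mol too low. The step also carries a return barrier of 14.3 kcal/mol.

Then follow the atoms. At the saddle point Rh5-C4 comes to 2.21 Å; it is 2.43 Å in the first minimum and 2.03 Å in the second minimum. On Rh5-C4 at the saddle the forecaster offered 2.19 Å, which is 0.02 Å too short. C4-H4 goes from 1.08 Å in the first minimum to 1.32 Å at the transition state. The forecast of 1.31 Å for C4-H4 in the transition structure ended up 0.01 Å too short. At the saddle point H4-O6 is 1.30 Å, in the second minimum 0.98 Å. At the saddle point the angle C4-H4-O6 comes to 174°. Finally, look at the metal's other contacts. At the transition state Rh5-O1 measures 2.09 Å; it is 2.06 Å in the first minimum and 2.18 Å in the second minimum. The angle O1-Rh5-C4 measures 97° at the saddle. At the saddle point the angle N2-Rh5-C4 is 77°, in the second minimum 77°.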